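The forecaster pictured first a five-membered ring with two carbonyl carbons side by side. Here is the step as drawn, so I can read it forward later: `COC(=O)[C:7]1=[C:3](C2CC2)[N:10](C)[C:1](=[O:5])[C:8]1=[O:6]>>COC(=O)[C:7](/[C:3](C1CC1)=[N:10]/C)=[C:8]=[O:6].[C-:1]#[O+:5]`.

As drawn, from left to right, this step is a loss of carbon monoxide from a pyrrole-2,3-dione to an imidoylketene.

Reading the drawing slowly: C7, C3, N10, C1 and C8 make up the five-membered ring. C1 carries O5 and C8 carries O6, and these two carbonyl carbons are bonded to each other. N10 bears a methyl group, C3 a cyclopropyl group and C7 the ester group. On the right side C1 and O5 stand alone as carbon monoxide, so N10-C1 and C1-C8 both break in the same step. N10-C3 rises to a double bond, and C8-C7 rises to a double bond, which gives the ketene with C8 still attached to O6. C7-C3 drops to a single bond.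

Now the forecast, in brief. The forecaster reasoned that the two bonds should not break in step. It argued that C1-C8 joins two carbonyl carbons and should already be weakened by their mutual repulsion. It expected help from the ester group on C7, which should pull electron density through the forming ketene. The forecaster thought N10-C1 would be the stronger bond because the nitrogen lone pair should donate into the lactam carbonyl. It expected a long C1-C8 and a less stretched N10-C1 at the transition state. The forecaster reasoned that the strong triple bond of the free fragment would pay back part of the energy spent on the ring. It judged that the barrier should be set by this and by the double activation of the dione. The forecaster concluded that the ketene and the imine would be only partly formed at the transition state, and it pictured that transition state as central.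

Now the geometry. The path opens with N10-C1 at 1.40 Å at the reactant end of the path and C1-C8 at 1.56 Å. The calculation then has N10-C1 at 2.09 Å at the transition state. The forecast of 1.72 Å for N10-C1 is 0.37 Å shorter than the calculated value. For the carbon-carbon bond of the cut, the computed structure shows C1-C8 at 2.29 Å. The forecast of 2.05 Å for C1-C8 is 0.24 Å shorter than the calculated value.

How far has each bond come? By bond order is meant the Wiberg bond order in the IAO basis, by charge the IAO charge, at B3LYP-D3(BJ)/def2-SVP. The two breaking bonds stand at N10-C1 with a bond order of 0.32 at the transition state and C1-C8 with a bond order of 0.23. The chain of C8, C7, C3 and N10 has N10-C3 with a bond order of 1.73, C8-C7 with a bond order of 1.43 and C7-C3 with a bond order of 1.07. The two carbon-oxygen bonds come with C1-O5 with a bond order of 2.32 and C8-O6 with a bond order of 2.03.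

Charges next, for the two carbons that part company. The carbon that leaves carries a charge of 0.38 e on C1 at the reactant end of the path and a charge of 0.17 e on C1 at the transition state. The future ketene carbon has a charge of 0.31 e on C8 at the reactant end of the path and a charge of 0.46 e on C8 at the transition state.

Now the shape of the path. The path runs in one stage. N10-C1 has made 72% of its change in bond order at the transition state, and C1-C8 has made 73% of its change in bond order. The two bonds thus break more nearly in step than the forecaster expected. The blind forecast that the transition state would be central does not hold: this is a late transition state.

The energies come last, and the convention comes with them: unless something else is named, an energy here is an electronic energy with zero-point energy at ωB97X-D/def2-SVP on geometries from B3LYP-D3(BJ)/def2-SVP in the gas phase, and a barrier is counted from the minimum at the reactant end of the path. The whole step comes with a reaction energy in electronic energy with zero-point energy between the minima at the two ends of the path at ωB97X-D/def2-SVP//B3LYP-D3(BJ)/def2-SVP in the gas phase that comes to 35.6 kcal/mol. For the climb itself the calculation has a barrier in electronic energy with zero-point energy above the minimum at the reactant end of the path at ωB97X-D/def2-SVP//B3LYP-D3(BJ)/def2-SVP in the gas phase that comes to 49.7 kcal/mol. The blind forecast of 33.0 kcal/mol for the barrier in electronic energy with zero-point energy above the minimum at the reactant end of the path at ωB97X-D/def2-SVP//B3LYP-D3(BJ)/def2-SVP in the gas phase lies 16.7 kcal/mol under the calculated value. For steps of this kind the more reliable ωB97M-V/def2-TZVP puts the barrier about 9 kcal/mol lower than ωB97X-D/def2-SVP does. On the same geometries ωB97M-V/def2-TZVP puts this step's reaction energy about 13 kcal/mol lower than ωB97X-D/def2-SVP does, which would make it about +23 kcal/mol with zero-point energy.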